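Question: which bonds change between the two sides of `Clc1ccccc1S[C:6]([O:8][CH2:5][CH:2]=[CH2:7])=[S:3]>>Clc1ccccc1S[C:6](=[O:8])[S:3][CH2:7][CH:2]=[CH2:5]`, and what does the change come to?

The ring of atoms in which the bonds change has six members, S3, C6, O8, C5, C2 and C7, and at the transition state it is a boat. The step drawn here, read from left to right, is a [3,3] rearrangement of an O-allylic thiono compound to the S-allylic thiolo compound, drawn as one step. On the left stands `[CH2:7]=[CH:2][CH2:5][O:8][C:6](=[S:3])Sc1ccccc1Cl`, a dithiocarbonate with S3 as its thione sulfur and O8 bearing the allyl chain at C5. On the right stands `[CH2:5]=[CH:2][CH2:7][S:3][C:6](=[O:8])Sc1ccccc1Cl`, a dithiocarbonate with O8 as its carbonyl oxygen and S3 bearing the allyl chain at C7. The new bond is S3-C7, which joins the thione sulfur to the terminal alkene carbon. O8-C5 breaks. C6-O8 rises to a double bond, and S3-C6 drops to a single bond. Along the chain, C5-C2 rises to a double bond, and C2-C7 drops to a single bond. Each end of the allyl chain is a methylene carbon: C5 and C7 carry two hydrogens each, C2 between them carries one, and the chain has no substituent. Beyond the ring, C6 carries a further sulfur atom bearing a benzene ring, and on that ring a chlorine stands on the carbon next to the one bonded to sulfur.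

Throughout this class one molecule becomes another; a single level serves throughout, B3LYP-D3(BJ)/def2-SVP in the gas phase, for geometries and harmonic frequencies too; each reaction energy is the difference between the reactant and the product, each at its lowest located minimum: what the product side has, less what the reactant side has; 298.15 K, every species an ideal gas at 1 atm. This step has an electronic reaction energy of -11.7 kcal/mol; in free energy it stands at -13.1 kcal/mol: a correction of -1.4 kcal/mol. The number of molecules stays the same, so translation and nearly all rotation carry over: the entropy term alone comes to -0.8 kcal/mol; zero-point energy and thermal enthalpy make up the other -0.6 kcal/mol of the correction. Leaving the class aside and counting all 14,077 computed steps in which one molecule becomes another, none larger than 26 non-hydrogen atoms, the median of the corrections is 0.0 kcal/mol and four in five fall between -1.7 kcal/mol and +2.8 kcal/mol; where no class is known, nothing is added to the electronic reaction energy; keep a margin of 2.8 kcal/mol. In this one class 344 steps are counted: median correction -1.0 kcal/mol, four fifths of them between -1.8 kcal/mol and -0.2 kcal/mol; this step's own correction lies inside that range. On a further step of the class the estimate of the reaction energy in free energy is its electronic reaction energy less 1.0 kcal/mol, give or take 0.8 kcal/mol, as far as that range reaches from the median; both margins are on the correction between the two kinds of energy, neither on the level's own error. Worked on this step, the rule by the count of molecules keeps -11.7 kcal/mol; computed: -13.1 kcal/mol; 1.4 kcal/mol apart, inside the count's margin of 2.8 kcal/mol. The class's rule on this step: -11.7 kcal/mol less 1.0 kcal/mol gives -12.7 kcal/mol, 0.4 kcal/mol from the computed -13.1 kcal/mol, inside the class's margin of 0.8 kcal/mol; of the two the class's rule lands nearer.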